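The forecaster saw the structures of this step, the bonds that change and what was asked, and no number of the calculation. The reaction as drawn is `O(c1ccc2n[c:7](n(c2c1)OCC=C)[CH:4]=[CH2:5])C.F[C:9](F)F>>F[C:9](F)(F)[CH2:5][CH:4][c:7]1n(c2cc(ccc2n1)OC)OCC=C`. What happens here is an attack of a carbon radical at the methylene end of a vinyl arene.

The substrate is a fused system: a five-membered ring with two nitrogens, joined to a six-membered carbon ring that bears a methoxy group. One ring nitrogen bears an allyloxy group. The ring carbon C7 stands between the two nitrogens and carries the vinyl group, whose inner carbon is C4 and whose methylene end is C5. The trifluoromethyl radical brings C9. The bond C5-C9 forms and C4-C5 becomes single. In the product C4 carries the unpaired electron.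

The forecaster judged the trifluoromethyl radical to be strongly electrophilic and very reactive. It reasoned that the methoxy group and the nitrogen bearing the allyloxy group would feed electron density into the alkene, and that the imine-like ring nitrogen would withdraw some. The forecaster expected good polar matching between radical and alkene. It thought that attack at the unsubstituted terminus would meet few obstacles, and that the radical at C4 would spread into the ring. The step should be strongly exothermic, and the transition state should be very early. The forecaster pictured C5-C9 as long there, with the alkene and the radical centre only slightly distorted. It reasoned that weak contacts alone would hold the two partners together. A free energy barrier should carry an added penalty, since the transition state would be more ordered than the loose pair. The forecaster argued that the treatment of the low modes would limit this cost.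

Energies are gas-phase free energy (Grimme's treatment of low modes, 1 atm and 298 K), counted from the complex of both partners. Structures and energies were taken from OrbMol v2, which is a neural network potential.

The step has a 3.9 kcal/mol barrier. The blind forecast of 4.0 kcal/mol for the barrier lies 0.1 kcal/mol over the calculated value. It also carries a -42.6 kcal/mol reaction energy, between the minima at either end. The barrier starts from one arrangement and conformer of the partners, and a lower one may exist.

Now the geometry. Take the bond C4-C5: the calculation yields C4-C5 measuring 1.33 Å at the path's start, a C4-C5 distance of 1.34 Å in the transition structure and a C4-C5 distance of 1.49 Å at the path's end. Its neighbour in the chain shows C7-C4 at 1.46 Å at the reactant end, a C7-C4 distance of 1.45 Å at the transition state and a C7-C4 distance of 1.38 Å at the product end of the path. That leaves the new bond, with C5-C9 measuring 1.51 Å at the product end of the path and a C5-C9 distance of 2.58 Å at the saddle. The guess of 2.40 Å for C5-C9 is 0.18 Å shorter than the calculated value. The potential approximates ωB97M-V with def2-TZVPD.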